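Bond making and bond breaking come first in reading this drawing: `Clc1ccc2c(c1)[C:1](=[O:7])[C@H](Br)CCO2.[MnH:8]<-1<-2(<-[C-]#[O+])(<-[P:2](CC[NH:4]1CC[P:3]2(c1ccccc1)c1ccccc1)(c1ccccc1)c1ccccc1)<-[C-]#[O+]>>[Mn+:8]<-1<-2(<-[P:2](CC[NH:4]1CC[P:3]2(c1ccccc1)c1ccccc1)(c1ccccc1)c1ccccc1)(<-[C-]#[O+])<-[C-]#[O+].Clc1ccc2c(c1)[C@H:1]([O-:7])[C@H](Br)CCO2`. As the drawing has it, C1-H8 forms, and Mn8-H8 breaks. What happens here is a hydride transfer from manganese to a carbonyl carbon, which gives an ion pair. At the start Mn8 bears two carbon monoxide ligands and an amine pincer with two diphenylphosphino arms. Mn8 also carries H8, and the pincer amine N4 carries H4. The ketone carbon C1 carries O7 and stands beside the carbon that bears the bromine, in a ring fused to the chloroaryl ring. The two molecules lie together as a single complex at the start. Energies and coordinates were produced by OrbMol v2 (a neural network potential). The complex was taken as a singlet at all three points.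

The forecaster was given the drawing, the kind of step, the method and a note on the starting form, but no number. The forecaster judged the start a neutral, electron-rich hydride, with the phosphine arms and the amine pushing density toward H8 and the opposite carbonyl weakening the hold of Mn8 on H8, while the carbon monoxide ligands withdrew density and kept the donor only moderately strong. It reasoned that the ketone was activated, with the bromine beside C1 and the chloroaryl ring helping to stabilise the developing alkoxide, although aryl conjugation was lost and the bromine added some hindrance. It expected H4 to hold O7 from the start, making the first minimum a bound encounter complex, and judged that this hold would strengthen as charge built on O7 and bring the saddle point down considerably. It reasoned that separating charge in the gas phase was costly and left the metal a cation with an empty site, yet the tight pair and the comparatively stable alkoxide led it to expect a moderate uphill energy instead of a huge penalty. It judged the end point a shallow minimum, which placed the saddle point only a little above it. It expected the uphill step to have a somewhat late saddle point, with H8 stretched well away from Mn8 and the forming bond from C1 to H8 still clearly longer than a finished one.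

C1-H8 is 1.66 Å in the transition state, and Mn8-H8 measures 1.73 Å in the transition structure. The guess of 1.58 Å for C1-H8 in the transition structure turned out 0.08 Å too short, and the guess of 1.74 Å for Mn8-H8 at the saddle point proved 0.01 Å too long. O7···H4 reads 1.72 Å at the transition state, and N4-H4 is 1.03 Å at the saddle. O7-C1 is 1.25 Å in the transition state. Mn8-N4 stands at 2.13 Å in the transition structure, and at the saddle point Mn8-P2 stands at 2.27 Å. Mn8-P3 stands at 2.27 Å in the transition state. It is not drawn, but at the end H8 is still held by Mn8 as well. At the end H4 is still on N4 and holds O7, and the two ions lie together as a pair. No bond lengths are given for the start and the end, as too few were checked. OrbMol v2 aims to copy ωB97M-V/def2-TZVPD; a small network trained at that level on similar steps corrected its electronic energies. Zero-point energy is missing from the electronic energies, and a hydrogen moves in this step. Numbers mean gas-phase electronic energy, counted from the first minimum. The step climbs a 7.8 kcal/mol barrier. Just one starting conformer and arrangement of the partners was followed. Counted from the start, the final form is 1.3 kcal/mol higher. On the barrier the forecaster gave 14.0 kcal/mol, which is 6.2 kcal/mol too high. For the end minus the start the guess came to 9.0 kcal/mol, 7.7 kcal/mol too high.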